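`c1cc(/C=C2\C[N:1](C[C@@H]3[C@@H](c4ccccc4)N(CCC)N=C23)C)ccc1.[CH3:6][Br:7]`

I begin with the atoms that react. N1 is a ring nitrogen with three carbon neighbours: one methyl group and two methylene groups. It carries no hydrogen. One methylene group is joined to the alkene carbon of the benzylidene unit, the other to a ring carbon with one hydrogen. C6 is the carbon of bromomethane, and it carries three hydrogens and Br7.

Now I write the step down: `c1cc(/C=C2\C[N:1](C[C@@H]3[C@@H](c4ccccc4)N(CCC)N=C23)C)ccc1.[CH3:6][Br:7]>>C1[C@@H]2[C@H](N(CCC)N=C2/C(C[N+:1]1([CH3:6])C)=C/c1ccccc1)c1ccccc1.[Br-:7]`

N1-C6 forms. C6-Br7 breaks. In the product N1 has four carbon neighbours and a positive formal charge, and Br7 stands alone as bromide. As drawn, the step is a displacement of halide from an alkyl halide by a tertiary amine.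

How large is the barrier? One saddle point can carry several numbers, so I pin down what I am quoting. Which kind of energy do I mean? From where do I count? I fix the convention now: values are gas-phase electronic energy, measured from the isolated molecules, unless noted. The coordinates and energies stem from a neural network potential named OrbMol v2.

I take the bare electronic energy first. The step has a barrier of 23.8 kcal/mol in electronic energy above the isolated molecules. The path was traced from one starting conformer.

Next I turn to free energy. The treatment of low modes after Grimme gives each vibration an entropy between that of a harmonic oscillator and that of a free rotor, closer to the rotor the softer the vibration, while zero-point energy and enthalpy stay harmonic. In free energy (low modes treated after Grimme, 298 K, 1 atm), the barrier from the separated molecules is 12.4 kcal/mol above its value in electronic energy. The same saddle point has a barrier of 36.2 kcal/mol in free energy above the separated molecules.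

Now the zero of the count. Two partners offer two zeros: the isolated molecules and the pair they form. The electronic barrier is 6.9 kcal/mol higher from the partners' complex than from the separated molecules. Counted that way, the step has a barrier of 30.7 kcal/mol in electronic energy above the complex of both partners. The matching free-energy count gives a barrier of 31.4 kcal/mol in free energy above the two partners' complex. The potential approximates ωB97M-V/def2-TZVPD.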